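`O=c1o[cH:7][cH:9][cH:5][c:8]1Cl.c1ccc([C:1]#[CH:3])nc1>>O=C1O[C@H:7]2[CH:9]=[CH:5][C@:8]1(Cl)[C:1](c1ccccn1)=[CH:3]2`

`O=c1o[cH:7][cH:9][cH:5][c:8]1C(F)(F)F.c1ccc([C:1]#[CH:3])nc1>>O=C1O[C@@H:7]2[CH:9]=[CH:5][C@@:8]1(C(F)(F)F)[C:1](c1ccccn1)=[CH:3]2`

The pair shown is made of two reactions of a single class: from left to right as drawn, a Diels-Alder reaction of a 2-pyrone with an alkyne each time.

The chloro member and the trifluoromethyl member share their alkyne and the skeleton of their ring. On the left-hand side of each stands that alkyne, a pyridine ring with a triple bond C1-C3 on the carbon next to the nitrogen: C1 is joined to the pyridine ring, and C3 is the open end, carrying one hydrogen. Beside it stands a six-membered ring of five carbons and one oxygen. Read round from the ring oxygen, its atoms are C7, C9, C5, C8 and then the carbonyl carbon. On the right-hand side of each stands a single bridged molecule with C7 and C8 as bridgeheads. Three two-atom bridges connect them: the ring oxygen with the carbonyl carbon, C9 with C5, and C3 with C1.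

Two bonds are new on the right-hand side: C8-C1 forms and C7-C3 forms. No pair of atoms bonded on the left-hand side has lost its bond entirely. C1-C3 is a triple bond on the left and a double bond on the right. C5-C9 rises to a double bond, while C8-C5 and C9-C7 each drop to a single bond.

The one group that changes stands on C8: chlorine in the chloro member, trifluoromethyl in the trifluoromethyl member. On the left-hand side it sits on C8, the ring carbon next to the carbonyl carbon. On the right-hand side it sits on C8 as well, now the bridgehead bonded to C1, so the group stands directly on an atom whose bonds change.

The reaction energies compared are electronic ones, for the gas phase; which member has the lower, that is the more negative, reaction energy is said only for differences above 1.0 kcal/mol; a reaction energy is, for both members, the difference between the separate, relaxed molecules of the two sides, left-hand side subtracted from right-hand side; at neither level is a structure relaxed again: reactants and products stand as optimised at B3LYP-D3(BJ)/def2-SVP.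

At B3LYP-D3(BJ)/def2-SVP, -36.2 kcal/mol is computed as the reaction energy of the chloro member, -35.5 kcal/mol as that of the trifluoromethyl member; with a difference of 0.7 kcal/mol no lower member is named.

The chloro member's reaction energy at B3LYP-D3(BJ)/def2-TZVP amounts to -28.4 kcal/mol, the trifluoromethyl member's to -27.1 kcal/mol, so that the chloro member lies 1.3 kcal/mol lower.

Run the trifluoromethyl member's reaction forwards and the chloro member's backwards, on paper: the energy of that exchange is the trifluoromethyl member's reaction energy less the chloro member's.

The shifts from B3LYP-D3(BJ)/def2-SVP to B3LYP-D3(BJ)/def2-TZVP are +7.8 kcal/mol (the chloro member) and +8.4 kcal/mol (the trifluoromethyl member); the difference between the two changes by 0.6 kcal/mol, from +0.7 kcal/mol to +1.3 kcal/mol.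

For 533 pairs from 315 reactions of the class, signs aside, the median is 7.0 kcal/mol for a reaction energy's shift and 0.5 kcal/mol for a difference's change, and 1.0 kcal/mol bounds the change in eight pairs out of ten; of 414 pairs with a lower member at B3LYP-D3(BJ)/def2-SVP, that member is still the lower at B3LYP-D3(BJ)/def2-TZVP in 377, the other one in none, and the call is too close in 37; this pair was itself counted.

If a further pair from the class is to be judged, the difference at B3LYP-D3(BJ)/def2-TZVP can be put equal to the one at B3LYP-D3(BJ)/def2-SVP, a rule that is off by 1.0 kcal/mol or less eight times out of ten; of the 414 ranked pairs the ranking survives in 377; for a single reaction energy the median shift is 7.0 kcal/mol, two times the difference's 0.5 kcal/mol or more; the accuracy of either level is not what these counts test.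

Carried over unchanged, this pair's difference would be off by 0.6 kcal/mol, within the 1.0 kcal/mol allowed; no ranking can be given at B3LYP-D3(BJ)/def2-SVP; at B3LYP-D3(BJ)/def2-TZVP the chloro member is the lower.

How often such an estimate holds was counted on some computed cases of the class; for further cases it may hold less often.

B3LYP-D3(BJ)/def2-TZVP puts the reaction energies too high: on the same geometries ωB97M-V/def2-TZVP gives -38.2 kcal/mol for the chloro member and -37.7 kcal/mol for the trifluoromethyl member.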